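`CC/[CH:1]=[N+:5](/C)[O-:9].FC(F)(F)[C:8]#[CH:4]>>CC[C@@H:1]1[N:5](C)[O:9][C:8](C(F)(F)F)=[CH:4]1`

`C=C/[CH:1]=[N+:5](/C)[O-:9].FC(F)(F)[C:8]#[CH:4]>>C=C[C@H:1]1[N:5](C)[O:9][C:8](C(F)(F)F)=[CH:4]1`

The two reactions shown share their class: either one, taken from left to right as drawn, is a 1,3-dipolar cycloaddition of a nitrone to an alkyne.

Both the ethyl member and the vinyl member start from the same alkyne, whose terminal carbon C4 carries a hydrogen and whose C8 carries the trifluoromethyl group. Both join it to a nitrone with the same core: C1 doubly bonded to N5, and N5 bearing a methyl group and O9, with a formal positive charge on N5 and a formal negative charge on O9. On the left-hand side of each reaction stand these two separate molecules; on the right-hand side stands one molecule, a five-membered ring running C1, N5, O9, C8, C4 and back to C1. The right-hand side has two bonds that the left-hand side lacks: C1-C4 and O9-C8 form. The double bond C1-N5 drops to a single bond, the triple bond C4-C8 drops to a double bond, and the formal charges on N5 and O9 are gone. The one group changed is the substituent on C1: an ethyl group in the ethyl member, a vinyl group in the vinyl member. On each side it sits directly on C1, an atom whose bonds change.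

Only the kind of energy changes; level and medium stay B3LYP-D3(BJ)/def2-SVP and the gas phase; structures are not part of the comparison: reactants and products are those of B3LYP-D3(BJ)/def2-SVP, and so are the harmonic frequencies; either member's reaction energy is a difference between the separate, relaxed molecules of the two sides: right-hand side less left-hand side; reaction energies are ranked with their signs, the more negative being the lower, and not ranked at 1.0 kcal/mol or less apart; each free energy is that of ideal gases at 1 atm and 298.15 K; two molecules end as one in both reactions: translation and rotation are given up for vibration, a loss of entropy that the free energy counts and the electronic energy does not.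

The ethyl member has a reaction energy of -53.4 kcal/mol in electronic energy, the vinyl member one of -46.5 kcal/mol; the difference comes to 6.9 kcal/mol, and the lower value belongs to the ethyl member.

Taken in free energy, the reaction energy is -37.2 kcal/mol in the ethyl member's case and -30.8 kcal/mol in the vinyl member's: a difference of 6.4 kcal/mol, and the ethyl member lies lower.

Subtracting the ethyl member's reaction energy from the vinyl member's gives the energy of a formal exchange: the vinyl member's reaction forwards, the ethyl member's backwards.

On going from electronic energy to free energy the reaction energy of the ethyl member shifts by +16.2 kcal/mol, the one of the vinyl member by +15.7 kcal/mol; the difference between the two changes by 0.5 kcal/mol, from +6.9 kcal/mol to +6.4 kcal/mol.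

From 459 reactions of this class 480 pairs were formed and counted: a reaction energy shifts by 16.8 kcal/mol in the median, a difference by 0.5 kcal/mol (sizes only); eight in ten differences change by 1.1 kcal/mol at most; a lower member can be named in electronic energy in 313 pairs: in free energy the same member is lower in 283, the other in none, and the call is too close in 30; this pair is one of the pairs counted for the class.

Given a further pair from this class, the difference in free energy can be put equal to the one in electronic energy, a rule that is off by 1.1 kcal/mol or less eight times out of ten; the ranking is kept in 283 of 313 ranked pairs; a difference changes by 0.5 kcal/mol in the median, a reaction energy on its own shifts by 16.8 kcal/mol: at least twice as much; whether the harmonic treatment is right in itself, these counts do not say.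

For this pair the rule is off by 0.5 kcal/mol, a miss within the 1.1 kcal/mol that covers eight pairs in ten; and the ethyl member keeps the lower reaction energy from electronic energy to free energy.

How often such an estimate holds was counted on some computed cases of the class; for further cases it may hold less often.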